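`FC(F)[C:3]([CH:8]=[C:1]=[O:2])=[O:6].C[C:10]#[CH:7]`

Two bonds have to be made, O6-C10 and C1-C7, in the reaction `FC(F)[C:3]([CH:8]=[C:1]=[O:2])=[O:6].C[C:10]#[CH:7]>>C[c:10]1[o:6][c:3](C(F)F)[cH:8][c:1](=[O:2])[cH:7]1`. The drawing marks no bond as broken outright. In the first partner, C3 carries the difluoromethyl group and the carbonyl oxygen O6, C8 bears one hydrogen and links C3 to C1, and C1 holds O2 by a double bond. In the alkyne, C10 carries the methyl group and C7 carries a hydrogen. One partner thus offers O6 and C1, and the other offers C10 and C7. The new bonds also reshape the chain between O6 and C1: O6-C3 drops to a single bond, C3-C8 rises to a double bond, and C8-C1 drops to a single bond; in the alkyne, C7-C10 drops from a triple to a double bond. Going round the new ring from O6, one meets C3, C8, C1, C7 and C10, and then O6 again, with O2 standing outside the ring on C1. The product `Cc1cc(=O)cc(C(F)F)o1` has a six-membered ring. The step drawn here, read from left to right, is a [4+2] cycloaddition of an alpha-oxoketene with an alkyne to a 4H-pyran-4-one.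

To follow these changes along the path, two conventions are needed. What follows is electronic energy at B3LYP-D3(BJ)/def2-SVP in the gas phase wherever nothing else is named, with each barrier counted from the complex of the two partners. The bond orders are of Wiberg's kind, in the IAO basis and the charges are IAO charges.

The pairs to watch are O6 with C10 and C1 with C7: 24% into the stretch of the path in which the bonds change, the electronic energy at B3LYP-D3(BJ)/def2-SVP in the gas phase stands at 16.4 kcal/mol above the complex of the two partners; O6-C10 is 2.41 Å long (bond order 0.07), C1-C7 is 2.08 Å long (0.30).

Where does the transition state lie? The transition state lies at 31% of the stretch of the path in which the bonds change.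

How high is that saddle point? The calculation gives a barrier of 17.0 kcal/mol in electronic energy above the complex of the two partners at B3LYP-D3(BJ)/def2-SVP in the gas phase. Beside it stands a barrier of 22.8 kcal/mol in electronic energy above the complex of the two partners at ωB97M-V/def2-TZVP//B3LYP-D3(BJ)/def2-SVP in the gas phase.

How far have the changing bonds come at the transition state? Judged by how far the bond changes have come at the transition state, 24% on average (under 40% early, over 60% late), the transition state is early; the per cent of the stretch says where it lies on the way, which is another measure.

The two new bonds share no atom: one joins an oxygen to a carbon of the alkyne, and the other joins two carbons. Do they change together, or one after the other? Along the path O6-C10 lags behind C1-C7. Along the path the bonds change in one stage.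

At what point of the stretch does each of them reach half of its change? C1-C7 reaches half of its change at 39% of the stretch of the path in which the bonds change, and O6-C10 reaches half of its change at 64% of that stretch.

Back to the same two pairs, O6 with C10 and C1 with C7: 73% into the stretch of the path in which the bonds change, the electronic energy at B3LYP-D3(BJ)/def2-SVP in the gas phase stands at 9.3 kcal/mol below the complex of the two partners; O6-C10 is 1.87 Å long (bond order 0.66), C1-C7 is 1.55 Å long (0.94).

At 73% of that stretch the path is not yet at its end: the energy there lies 47.9 kcal/mol above the minimum at the product end of the path. For the step as a whole, the result is a reaction energy of -57.2 kcal/mol in electronic energy between the minima at the two ends of the path at B3LYP-D3(BJ)/def2-SVP in the gas phase.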